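What has to be known before a height can be named? To the forecaster, the first thing was the ring. The forecaster reasoned that the methoxy oxygen would have to bridge two carbons over one nitrogen. It reasoned that a transition state closed into so small a ring should cost much energy.

The structures can be read directly. The reactant is `C[O:5][CH:2](C)[N:7]=[C:9]=N` and the product is `[H]/N=[C:9](\[N:7]=[CH:2]/C)[O:5]C`. In the reactant O5 is bonded to C2, and C2 is bonded to N7, which is bonded to C9. In the product O5 is bonded to C9. So C2-O5 breaks and C9-O5 forms. Between the same two drawings C2-N7 rises to a double bond and C9-N7 drops to a single bond. The four reacting atoms C2, N7, C9 and O5 make a ring of four atoms at the transition state.

What would soften the cost? The forecaster argued that C9 should take up the oxygen lone pair readily. It reasoned that the lone pair on N7 would push toward C2 and help the old bond to open. It thought that the methyl group on C2 would steady the positive character arising there. The forecaster concluded that the barrier should be eased by these features, though it expected the ring to keep it considerable.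

And the geometry? The forecaster pictured the oxygen as nearly equidistant from the two carbons, and it expected both carbon-oxygen distances to be long. The forecaster judged that such a bridging position would make the transition state central.

How long are the two distances in the calculation? The saddle point shows lengths of 1.82 Å for C2-O5 and 1.54 Å for C9-O5 at the transition state. What do bond orders and charges mean in this text? Here charges are IAO charges and bond orders are Wiberg bond orders in the IAO basis, at B3LYP-D3(BJ)/def2-SVP on the data set's geometries. For the oxygen's two bonds the calculation gives a C2-O5 bond order of 0.49 at the transition state and a C9-O5 bond order of 0.73. Beside these, for the two bonds at nitrogen, it gives a C2-N7 bond order of 1.25 and a C9-N7 bond order of 1.35. On the share of change: the two forming and breaking bonds have made 59% of their change in bond order on average. Where does the charge sit? The calculation gives a charge of 0.26 e on C2, a charge of 0.40 e on C9 and a charge of -0.31 e on O5.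

Now an energy is needed, and its convention has to be named: energies are given in electronic energy at B3LYP-D3/TZVP in the gas phase, unless something else is named, and a barrier is counted from the reactant as the data set optimised it on its own. The RGD1 data set gives the energies, at B3LYP-D3/TZVP; ours, on the set's geometries, are the bond orders and charges, at B3LYP-D3(BJ)/def2-SVP; the set assigned the saddle point to this reaction with a trained classifier, and it reports no path followed from it at a DFT level. The data set lists this step in the opposite direction: the side told here as the reactant is the one that it lists as the product, and the barrier told here is counted from the data set's own energies of the saddle point and of that side.

How high is the saddle point? The calculation gives a barrier in electronic energy at B3LYP-D3/TZVP in the gas phase (above the reactant as the data set optimised it on its own) that comes to 47.2 kcal/mol. How do the two sides compare? The calculation gives a reaction energy in electronic energy at B3LYP-D3/TZVP in the gas phase (between the molecules of the two sides, each as the data set optimised it on its own) that comes to -3.7 kcal/mol. And the way back? For that direction it gives a reverse barrier in electronic energy at B3LYP-D3/TZVP in the gas phase (above the product as the data set optimised it on its own) that comes to 50.8 kcal/mol.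

The verdicts can be taken item by item. On the height: the blind forecast of 38.0 kcal/mol for the barrier in electronic energy at B3LYP-D3/TZVP in the gas phase (above the reactant as the data set optimised it on its own) was 9.2 kcal/mol too low. On the breaking bond: the blind forecast of 2.02 Å for C2-O5 at the transition state was 0.20 Å too long. On the forming bond: the forecast of 1.98 Å for C9-O5 was 0.44 Å too long. On the position of the saddle point: the blind forecast that the transition state would be central holds: this is a central transition state.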